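Which bonds form and break in this step, `[Pd+:2]<-1(<-[P:3](c2ccccc2)(c2ccccc2)CCC[P:4]1(c1ccccc1)c1ccccc1)[C@@H:6]([CH2:5]c1c(NCCN(CC)CC)nc(N)c(C(=O)N/C(=N/[H])N)n1)C(OC)=O>>[PdH+:2]<-1<-2(<-[P:3](c3ccccc3)(c3ccccc3)CCC[P:4]2(c2ccccc2)c2ccccc2)<-[CH:6](C(OC)=O)=[CH:5]1c1c(NCCN(CC)CC)nc(c(n1)C(N/C(=N/[H])N)=O)N`? By the drawing, Pd2-H5 forms, and C5-H5 breaks; C5 joins Pd2 as part of the bound alkene. An arrow shows a ligand atom that lends electrons to the metal, and neighbouring carbons with arrows are held side-on as one unit. In kind, the step is a beta-hydride elimination at cationic palladium. What sits on the metal? At the start Pd2 carries bis(diphenylphosphino)propane. It is not drawn, but at the start H5 and C5 are already held by Pd2, an agostic contact. A neural network potential named OrbMol v2 gave both geometries and energies. Now read the carbon chain: C6 carries the methyl ester, and C5 carries a pyrazine ring with an amino group, a diethylaminoethylamino arm and an acylguanidine arm. This is a single step of the cycle, from a complex taken as already formed.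

The forecaster, who had the structures, the kind of step and a remark on the starting form and no number, reasoned that the agostic contact had already paid for much of the approach, leaving a short shift of H5 inside a compact ring of atoms, with a rigid chelate and no site to open. The positive charge, the forecaster thought, made the metal hungry for electrons and strengthened that contact, which steadied the start and kept the barrier small yet clear of zero. The alkene, though helped by the ester and the heteroaryl ring, seemed a poor donor to a cation, and the new hydride had to sit opposite a phosphorus, a bad pairing of two strong donors. The end was therefore placed uphill of the start, only a little below the saddle point, which made the saddle point late and like the hydride-alkene form. For the geometry, the forecaster pictured Pd2-H5 as almost a finished terminal hydride bond and C5-H5 as greatly stretched. The remote amine and guanidine-like arms were set aside as minor for this local step.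

What did the calculation find for the travelling hydrogen? At the start C5-H5 is 1.19 Å, at the saddle point 1.73 Å. The forecast of 1.50 Å for C5-H5 at the saddle point ended up 0.23 Å too short. Pd2-H5 goes from 1.58 Å in the transition state to 1.57 Å at the end. The forecast of 1.62 Å for Pd2-H5 at the saddle point ended up 0.04 Å too long. Now follow the carbons that stay on the metal. Pd2-C5 is 2.32 Å at the start and 2.27 Å in the transition state. Pd2-C6 moves from 2.06 Å at the start to 2.17 Å at the transition state and to 2.26 Å at the end. C6-C5 passes from 1.50 Å at the start to 1.41 Å at the transition state and to 1.37 Å at the end. What happens to the two phosphorus atoms? At the start Pd2-P3 is 2.26 Å, at the transition state 2.33 Å, at the end 2.37 Å. Pd2-P4 is 2.32 Å at the start, 2.27 Å at the saddle point and 2.24 Å at the end. At the start C6 stands across Pd2 from P4, at the end the former H5 from P3, and no rearranged form was examined. The bound alkene ends with its two groups on opposite sides of the double bond.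

Turn now to the energies. OrbMol v2 imitates ωB97M-V/def2-TZVPD; a small network trained at this level on similar steps corrected the electronic energies. The whole is a cation with one charge, treated without a counterion. Barriers count from the first minimum, in gas-phase electronic energy. You face a climb of 7.1 kcal/mol to the saddle point. One initial conformer stands behind the barrier. The guess for the barrier, 6.0 kcal/mol, turned out 1.1 kcal/mol too low. The end lies 5.7 kcal/mol above the start. The forecast of 3.5 kcal/mol for end minus start ended up 2.2 kcal/mol too low. How much weight can you put on these energies? One barrier of the step, forward or back, lies near the method's error. Electronic energies contain no zero-point energy, while a hydrogen moves in this step.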